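On the reacting carbons of `C[CH2:4][C:8][N:3](C)C>>C/[CH:4]=[CH:8]\[N:3](C)C` the groups are plain to read: a dimethylamino group sits on C8 through its nitrogen N3, and a methyl group sits on the neighbouring carbon C4. As drawn, from left to right, this step is a 1,2-shift of hydrogen in a singlet carbene.

The molecule on the left is the carbene. Its carbene carbon is C8, drawn with two bonds, one to C4 and one to N3, and with no hydrogen of its own. N3 carries two methyl groups and has C8 as its third partner. C4 is a methylene carbon: it holds two hydrogens, one of them named H4, and it holds the methyl group as well as its bond to C8. The carbon chain runs from that methyl group through C4 to C8, and the nitrogen stands at the end of it.

The molecule on the right has the same atoms in a new arrangement. Counting atoms, both sides hold five carbons, one nitrogen and eleven hydrogens. Neither structure has a ring, and neither carries a formal charge.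

In this step H4 moves from C4 to its neighbour C8. H4-C8 forms and H4-C4 breaks. C4-C8 rises to a double bond. The second hydrogen on C4 stays where it is, N3 stays attached to C8, and none of the three methyl groups has a bond that changes as drawn.

The product has a carbon-carbon double bond between C4 and C8. The dimethylamino group stands on one end of it and the methyl group on the other, and each end also carries one hydrogen: the former H4 on C8, the other hydrogen on C4. As drawn, the methyl group and the dimethylamino group stand on the same side of that double bond.

At B3LYP-D3(BJ)/def2-SVP in the gas phase: electronic energies, counted from the minimum at the reactant end of the path; a bond's progress is the share made of its change in Wiberg bond order between the path's two ends. The step has a barrier of 24.8 kcal/mol and a reaction energy of -37.1 kcal/mol. At the saddle point H4-C8 measures 1.31 Å (bond order 0.46) and H4-C4 measures 1.35 Å (bond order 0.44). The 74 steps of its class, computed alike, have a median of 48% for how far the two forming and breaking bonds have come at the saddle point, and eight of ten lie between 38% and 52%; here it is 50% on the mean: this step lies inside that span. These steps split at their median reaction energy, -53.6 kcal/mol: the more downhill half has its saddle points at a median of 44%, the other half at 51%: in this class the bonds have come less far at the saddle points of the more downhill steps; this step is of the less downhill half. The 116 classes computed alike, cut in three by their median reaction energies: in the most downhill third (-107.7 kcal/mol to -31.9 kcal/mol) the classes' saddle points lie at a median of 27%, in the middle third at 40%, in the third at the uphill end (-6.0 kcal/mol to +37.8 kcal/mol) at 51%; this step's class, at -53.6 kcal/mol, is of the first third; for related steps textbooks know this direction, the more downhill the earlier the saddle point, as the Hammond postulate. In this step's class the bonds have come within 10 points of the class's median in eight of ten or more of the steps: so much to allow for on a next step of the class; less far the more downhill that next step is.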